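Notes on one step: `O=[C:6]=[CH:3]Cl.C[C:8]1=[CH:1]C1>>C[C@:8]12C[C@H:1]1[C@H:3](Cl)[C:6]2=O`

As drawn, from left to right, this step is a [2+2] cycloaddition of a ketene with an alkene to a cyclobutanone.

Start with the groups at the reacting atoms. In the ketene, C3 carries a chlorine and a hydrogen, and C6 carries a double-bonded oxygen. The alkene is a three-membered ring: C8 carries a methyl group, C1 carries a hydrogen, and one methylene carbon bridges the two. C3-C1 forms and C6-C8 forms. C3-C6 drops to a single bond, and C8-C1 drops to a single bond. In the product, C1, C3, C6 and C8 make up a four-membered ring that shares C8-C1 with the three-membered ring. C8 there has four carbon neighbours: the methyl carbon, the methylene carbon, C1 and C6. The product is drawn with defined stereochemistry at C1, C3 and C8.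

The structures are the gas-phase ones throughout, and a solvent model is laid on them in single-point calculations; as its zero a barrier has the separated molecules; all barriers rest on electronic energies from B3LYP-D3(BJ)/def2-SVP. This step's barrier is 8.7 kcal/mol in the gas phase and 7.4 kcal/mol in a conductor-like polarizable continuum model of toluene; that makes a shift of -1.3 kcal/mol. With 79 steps of this class counted, a median shift of -1.7 kcal/mol is found, and a span of -3.1 kcal/mol to -0.9 kcal/mol for eight of ten; this step is one of the counted; it lies within that span. With a further step of the class in view, its barrier in the gas phase less 1.7 kcal/mol stands for the one in the conductor-like model of toluene, in most cases within 1.4 kcal/mol, the farthest that the span runs from its median; no error of a continuum model is in that margin, only the spread of the shift; with 1.4 kcal/mol of margin on 1.7 kcal/mol, eight cases of ten share the sign of the shift, while its size runs from -3.1 kcal/mol to -0.9 kcal/mol. Carried out on this step, the rule gives 8.7 kcal/mol less 1.7 kcal/mol, that is 7.0 kcal/mol; computed in the conductor-like model of toluene, the barrier is 7.4 kcal/mol, and that leaves 0.4 kcal/mol, inside the margin; with nothing taken off the gap would be 1.3 kcal/mol.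

How often such an estimate holds was counted on some computed cases of the class; for further cases it may hold less often.

B3LYP-D3(BJ)/def2-SVP puts this step's gas-phase barrier too low: on the same geometries ωB97M-V/def2-TZVP gives 15.8 kcal/mol.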